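In the reaction drawn as `[CH:2]#[N+:3][O-:9].N#CC[N:1]=[CH2:7]>>N#CC[N:1]1[CH:2]=[N:3][O:9][CH2:7]1`, the groups on the reacting atoms are these: C2 of the nitrile oxide bears one hydrogen, C7 of the imine bears two hydrogens, and N1 of the imine bears a cyanomethyl group. The step drawn here, read from left to right, is a 1,3-dipolar cycloaddition of a nitrile oxide to an imine.

The nitrile oxide `[CH:2]#[N+:3][O-:9]` is a chain of three heavy atoms. C2 is triply bonded to N3, and N3 is singly bonded to O9. N3 carries a formal positive charge and O9 a formal negative charge, so the molecule is neutral overall, with C2 and O9 as its two ends. The imine `[CH2:7]=[N:1]CC#N` has a double bond between N1 and C7, and C7 is a methylene end with hydrogen as its sole substituent. The cyanomethyl group consists of a methylene carbon joined to N1 and a cyano group on that carbon. The cyano group stands one carbon away from N1, and its bonds are drawn alike on both sides of the arrow.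

Two bonds form. C2-N1 joins the carbon end of the nitrile oxide to the imine nitrogen, and O9-C7 joins the oxygen end to the imine carbon. C2-N3, a triple bond in the nitrile oxide, is a double bond in the product, and N1-C7 drops to a single bond. At the saddle point the reacting atoms form a ring of five atoms. The product `N#CC[N:1]1[CH:2]=[N:3][O:9][CH2:7]1` holds the two new bonds in a five-membered ring and carries no formal charges. In it, C2 bears its hydrogen and a double bond to N3, C7 bears two hydrogens and stands between N1 and O9, and N1 bears the cyanomethyl group.

The geometries come from B3LYP-D3(BJ)/def2-SVP; the barriers, electronic energies in the gas phase, count from the separated molecules. The barrier of this step: 13.6 kcal/mol at B3LYP/def2-SVP; 8.4 kcal/mol at B3LYP-D3(BJ)/def2-SVP; the move, -5.2 kcal/mol. Over 50 steps of the class, computed alike, that change has a median of -7.6 kcal/mol; its middle eight tenths run from -9.2 kcal/mol to -5.6 kcal/mol: this step lies over the upper end of that span. What to allow for on a next step of this class computed alike: 2.0 kcal/mol around the barrier at B3LYP/def2-SVP with the class's median added, as in eight of ten or more of these steps. For this step the sum is 6.0 kcal/mol and the barrier at B3LYP-D3(BJ)/def2-SVP 8.4 kcal/mol: 2.4 kcal/mol apart, outside the allowance; taken as it is, the barrier at B3LYP/def2-SVP misses that at B3LYP-D3(BJ)/def2-SVP by 5.2 kcal/mol; this step is itself among the 50 steps counted.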